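`O=c1o[cH:1][cH:4][cH:3][cH:2]1.N#CC[CH:8]=[CH2:6]>>N#CC[C@H:8]1[C@@H:2]2C(=O)O[C@@H:1]([CH:4]=[CH:3]2)[CH2:6]1`

`O=c1o[cH:1][cH:4][cH:3][cH:2]1.C1CC1[CH:8]=[CH2:6]>>O=C1O[C@@H:1]2[CH:4]=[CH:3][C@H:2]1[C@@H:8](C1CC1)[CH2:6]2`

The pair shown is made of two reactions of a single class: from left to right as drawn, a Diels-Alder reaction of a 2-pyrone with an alkene each time.

Same in both reactions: the left-hand side holds the pyrone, whose ring runs from the carbonyl carbon through the ring oxygen to C1, then C4, C3 and C2, and back to the carbonyl carbon. Beside it stands an alkene with a bare methylene end at C6 and one substituent on C8. The right-hand side of each reaction is a single molecule, a bridged lactone. New on the right, for both members: C2-C8 forms and C1-C6 forms. C8-C6 drops to a single bond. C4-C1 and C2-C3 each drop to a single bond as well, and C3-C4 rises to a double bond.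

The one thing changed is the group on C8, and it sits directly on an atom whose bonds change. On the left, C8 is an alkene carbon double-bonded to C6. On the right, C8 is a saturated ring carbon bonded to C2 and C6, and the group is still attached there. In the cyanomethyl member, the atom bound to C8 is a methylene carbon carrying the cyano group. In the cyclopropyl member, that atom is a carbon of the cyclopropyl ring.

Two reaction energies within 1.0 kcal/mol of each other are too close to call; otherwise the more negative one is named as the lower; in the solvent model no structure is relaxed again: reactants and products stand as optimised in the gas phase; right-hand side less left-hand side, taken between the separate, relaxed molecules of the two sides: that is either member's reaction energy; what is compared throughout is the electronic reaction energy at B3LYP-D3(BJ)/def2-SVP.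

The reaction energies in the gas phase are -26.7 kcal/mol (the cyanomethyl member) and -25.6 kcal/mol (the cyclopropyl member): the cyanomethyl member is lower in reaction energy by 1.1 kcal/mol.

The cyanomethyl member has a reaction energy of -26.7 kcal/mol in a conductor-like polarizable continuum model of toluene, the cyclopropyl member one of -25.1 kcal/mol; the cyanomethyl member's reaction energy is the lower of the two, by 1.6 kcal/mol.

On paper, the cyclopropyl member's reaction forwards and the cyanomethyl member's backwards add up to an exchange, whose energy is the cyclopropyl member's reaction energy less the cyanomethyl member's.

Putting the conductor-like model of toluene in place of the gas phase shifts the cyanomethyl member's reaction energy by 0.0 kcal/mol and the cyclopropyl member's by +0.5 kcal/mol; the difference reads +1.1 kcal/mol in the gas phase and +1.6 kcal/mol in the conductor-like model of toluene and so changes by 0.5 kcal/mol.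

In this class, where 178 pairs of 125 reactions are counted, a reaction energy shifts by 0.5 kcal/mol in the median, a difference by 0.2 kcal/mol (sizes only); eight in ten differences change by 0.4 kcal/mol at most; a lower member can be named in the gas phase in 124 pairs: in the conductor-like model of toluene the same member is lower in 120, the other in none, and the call is too close in 4; this pair was itself counted.

Given a further pair from this class, no correction is applied: the difference in the gas phase is taken over in the conductor-like model of toluene, and eight times out of ten that misses by 0.4 kcal/mol or less; the lower member stays the lower in 120 of 124 pairs that can be ranked; for a single reaction energy the median shift is 0.5 kcal/mol, two times the difference's 0.2 kcal/mol or more; agreement between the two settings is counted; the accuracy of the continuum model is a separate matter.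

This pair's own difference changes by 0.5 kcal/mol between the two settings, outside the rule's 0.4 kcal/mol; the ranking is the same both times: the cyanomethyl member lies lower in the gas phase and in the conductor-like model of toluene.

How often such an estimate holds was counted on some computed cases of the class; for further cases it may hold less often.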